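`C[C:6](C)=[CH:7]CC#N.C[C:4](=[O:3])[O:10][OH:1]>>C[C:6]1(C)[C@@H:7](CC#N)[O:1]1.C[C:4]([OH:3])=[O:10]`

`C[C:6](C)=[CH:7]Br.C[C:4](=[O:3])[O:10][OH:1]>>C[C:6]1(C)[C@@H:7](Br)[O:1]1.C[C:4]([OH:3])=[O:10]`

The two reactions shown share their class: either one, taken from left to right as drawn, is an epoxidation of an alkene by a peracid (the Prilezhaev reaction).

In both reactions the left-hand side holds the same peracid, in which C4 bears a methyl group, the doubly bonded O3 and the chain O10-O1-H1. Beside it stands an alkene with a C6=C7 double bond, two methyl groups on C6 and one hydrogen on C7. The right-hand side of each reaction holds an epoxide, whose three-membered ring consists of O1, C6 and C7, and a carboxylic acid, which carries the former H1 on O3. The new bonds on the right-hand side are C6-O1, C7-O1 and H1-O3; O1-H1 and O1-O10 are lost. C6-C7 drops to a single bond, C4-O3 drops to a single bond, and O10-C4 rises to a double bond. The one changed group sits on C7 on both sides of each reaction, and C7 is an atom whose bonds change. In the cyanomethyl member, C7 bears a methylene carbon, and the cyano group stands on that carbon. In the bromo member, a bromine atom is bonded directly to C7, in the alkene and in the epoxide alike.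

Which member has the lower, that is the more negative, reaction energy is said only for differences above 1.0 kcal/mol; neither the kind of energy nor the medium changes: each number is an electronic reaction energy in the gas phase; at neither level is a structure relaxed again: reactants and products stand as optimised at B3LYP-D3(BJ)/def2-SVP; one definition serves both members: right-hand side less left-hand side, taken between the separate, relaxed molecules of the two sides.

At B3LYP/def2-SVP the cyanomethyl member shows a reaction energy of -51.3 kcal/mol, the bromo member one of -50.2 kcal/mol, so that the cyanomethyl member lies 1.1 kcal/mol lower.

Taken at B3LYP-D3(BJ)/def2-SVP, the reaction energy is -51.5 kcal/mol in the cyanomethyl member's case and -50.3 kcal/mol in the bromo member's, so that the cyanomethyl member lies 1.2 kcal/mol lower.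

On paper, the bromo member's reaction forwards and the cyanomethyl member's backwards add up to an exchange, whose energy is the bromo member's reaction energy less the cyanomethyl member's.

Putting B3LYP-D3(BJ)/def2-SVP in place of B3LYP/def2-SVP shifts the cyanomethyl member's reaction energy by -0.2 kcal/mol and the bromo member's by -0.1 kcal/mol; with its sign, the difference is +1.1 kcal/mol before and +1.2 kcal/mol after the change, 0.1 kcal/mol apart.

The count for this class covers 570 pairs built from 412 reactions: the median sizes are 0.1 kcal/mol for the shift of a reaction energy and 0.1 kcal/mol for the change of a difference; in eight pairs out of ten the change stays at 0.2 kcal/mol or less; ranking is possible at B3LYP/def2-SVP for 315 pairs: at B3LYP-D3(BJ)/def2-SVP the ranking comes out the same in 309, opposite in none, too close to call in 6; that count includes this pair.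

On a further pair from this class, take the difference as it stands at B3LYP/def2-SVP and use that value at B3LYP-D3(BJ)/def2-SVP: eight pairs out of ten stay within 0.2 kcal/mol; the ranking is kept in 309 of 315 ranked pairs; here the difference is no steadier than a single reaction energy, whose median shift is 0.1 kcal/mol against 0.1 kcal/mol; agreement between the two settings is counted; the accuracy of either level is a separate matter.

Held against that rule, this pair's difference changes by 0.1 kcal/mol, within the rule's 0.2 kcal/mol; the cyanomethyl member stays the lower member, at B3LYP/def2-SVP and at B3LYP-D3(BJ)/def2-SVP.

How often such an estimate holds was counted on some computed cases of the class; for further cases it may hold less often.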